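Which bonds are made and broken in `C[S@:6](=[O:1])[S:5][CH2:3]c1ccoc1>>C[S:6][OH:1].c1cc([CH:3]=[S:5])co1`, and which molecules stand on its two sides?

The step drawn here, read from left to right, is a syn elimination of a thiosulfinate over five centres, giving a thiocarbonyl compound and a sulfenic acid.

H3-O1 forms, while H3-C3 and S5-S6 break. H3 passes from C3 to O1. On the left stands a single molecule, `C[S@:6](=[O:1])[S:5][CH2:3]c1ccoc1`. S6 is a stereocentre as drawn, and its three partners are a methyl group, the doubly bonded O1 and S5. S5 links S6 to C3, a methylene carbon. C3 carries H3, a second hydrogen and a furan ring, attached through a ring carbon two bonds from the ring oxygen.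

On the right stand two molecules. The first is the sulfenic acid `C[S:6][OH:1]`, in which S6 is bonded to the methyl carbon and to O1, and O1 bears the former H3. S6-O1 drops to a single bond, and the sulfinyl oxygen of the reactant becomes a hydroxyl oxygen. The second is the thiocarbonyl compound `[S:5]=[CH:3]c1ccoc1`, a thioaldehyde. C3-S5 rises to a double bond, and C3 now carries the furan ring and one hydrogen. S5 has C3 as its one partner. The product side has no stereocentre as drawn. At the transition state the reacting atoms O1, S6, S5, C3 and H3 form a ring of five atoms.

The geometries come from B3LYP-D3(BJ)/def2-SVP and stay the same at both levels; the energies are electronic, in the gas phase; by reaction energy is meant the difference between the separate, relaxed molecules of the two sides. From B3LYP/def2-SVP to B3LYP-D3(BJ)/def2-SVP this step's reaction energy goes from 3.7 kcal/mol to 11.6 kcal/mol: a shift of +7.9 kcal/mol. For this class (96 counted steps), the shift has a median of +7.7 kcal/mol, eight of ten from +6.2 kcal/mol to +8.9 kcal/mol; among those counted, this step lies inside that span. For a further step in this class, the class's rule gives that step's reaction energy at B3LYP-D3(BJ)/def2-SVP as the one at B3LYP/def2-SVP plus 7.7 kcal/mol, give or take 1.5 kcal/mol, that span's farthest reach from its median; it is the shift's spread that the margin measures: how near either level comes to the true value is another matter. On this step: 3.7 kcal/mol plus 7.7 kcal/mol gives 11.4 kcal/mol; the value computed at B3LYP-D3(BJ)/def2-SVP is 11.6 kcal/mol, a gap of 0.2 kcal/mol, inside the margin; if the 7.7 kcal/mol is left out, the gap comes to 7.9 kcal/mol.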